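Here is the problem on the board: `C[C:7]1=[CH:3]O[CH:5](C)[C:6]1=O>>C[C:7](=[C:6]=O)[CH:3]1O[CH:5]1C`. How high is the barrier of this step, and what kind of transition state does it have, judged by how far the bonds have changed there? Energies are given in electronic energy at B3LYP-D3/TZVP in the gas phase, unless something else is named, and a barrier is counted from the reactant as the data set optimised it on its own. The energies are the RGD1 data set's own, at B3LYP-D3/TZVP; the set assigned the saddle point to this reaction with a trained classifier and reports no path followed from it at a DFT level; bond orders and charges are ours, at B3LYP-D3(BJ)/def2-SVP on the data set's geometries.

We read the structures as they are drawn. The reactant `C[C:7]1=[CH:3]O[CH:5](C)[C:6]1=O` is a five-membered ring: the ring oxygen sits between C3 and C5, C5 carries a methyl group and is bonded to the carbonyl carbon C6, and C6 is bonded to C7, which carries the other methyl group and is doubly bonded to C3. The product `C[C:7](=[C:6]=O)[CH:3]1O[CH:5]1C` holds a three-membered ring made of C3, the oxygen and C5, and C7 now bears a ketene unit through C6. So which bonds change? C5-C3 forms. C5-C6 breaks. In the drawing, C6-C7 rises to a double bond, and C7-C3 drops to a single bond. The four reacting atoms C5, C6, C7 and C3 make a ring of four at the transition state, so C5 exchanges one neighbour for another across that ring.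

What do we have to settle? How far apart is C5 from each of its two partners at the saddle point? The calculation gives 1.87 Å for C5-C3 and 2.22 Å for C5-C6 at the transition state.

How far has each bond come? We need a yardstick: by bond order is meant the Wiberg bond order in the IAO basis, by charge the IAO charge, at B3LYP-D3(BJ)/def2-SVP on the data set's geometries. With it, the calculation gives a bond order of 0.50 for C5-C3 at the transition state and a bond order of 0.27 for C5-C6. As shares of the change, C5-C3 has made 51% of its change in bond order, and C5-C6 has made 72% of its change in bond order. What about the two bonds that only shift in order? For these the calculation gives a bond order of 1.48 for C6-C7 and a bond order of 1.18 for C7-C3.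

Where does that place the saddle point between the two sides? The calculation says that on average the two forming and breaking bonds stand at 61% of their change in bond order, and this is a late transition state.

Now the energies. What does it cost to trade the five-membered ring for a three-membered ring and a ketene? The calculation gives a reaction energy of 37.2 kcal/mol in electronic energy at B3LYP-D3/TZVP in the gas phase (between the molecules of the two sides, each as the data set optimised it on its own). How high is the saddle point itself? The calculation gives an 83.7 kcal/mol barrier in electronic energy at B3LYP-D3/TZVP in the gas phase (above the reactant as the data set optimised it on its own). And for the way back, the calculation gives a reverse barrier of 46.5 kcal/mol in electronic energy at B3LYP-D3/TZVP in the gas phase (above the product as the data set optimised it on its own).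

In short: a barrier of 83.7 kcal/mol in electronic energy at B3LYP-D3/TZVP in the gas phase (above the reactant as the data set optimised it on its own); a late transition state.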